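Every path here starts from the same pair: the diene `CC(=O)O/[CH:6]=[CH:4]/[CH:2]=[CH:1]/C` and the aldehyde `FC[CH:9]=[O:3]`. The diene carries the ester group on C6 and a methyl group on C1. The aldehyde carbon C9 carries the fluoromethyl group and is double-bonded to O3. What differs between the paths? The thing to ask is which terminus of the diene meets which atom of the carbonyl.

One way is `CC(=O)O/[CH:6]=[CH:4]/[CH:2]=[CH:1]/C.FC[CH:9]=[O:3]>>CC(=O)O[C@@H:6]1[CH:4]=[CH:2][C@H:1](C)[C@@H:9](CF)[O:3]1`: C1-C9 and C6-O3 form, on path 2 and on path 1. The other way is `CC(=O)O/[CH:6]=[CH:4]/[CH:2]=[CH:1]/C.FC[CH:9]=[O:3]>>CC(=O)O[C@@H:6]1[CH:4]=[CH:2][C@H:1](C)[O:3][C@@H:9]1CF`: C6-C9 and C1-O3 form, on path 3 and on path 4. Either way two bonds form, and the product holds a six-membered ring with O3 in it. C2-C4 rises to a double bond, while C1-C2, C4-C6 and C9-O3 each drop to a single bond. At the transition state of each path the reacting atoms form a ring of six atoms. Paths 1 and 3 go by the name endo, paths 2 and 4 by the name exo. The products of paths 1 and 2 differ in the configuration at C9, and so do those of paths 3 and 4.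

Two questions are open. How far have the new bonds come at each transition state? And how high is each barrier?

Gauging how far a bond has come takes bond orders, and the bond orders are of Wiberg's kind, in the IAO basis, at B3LYP-D3(BJ)/def2-SVP. Begin with path 2. Its optimised saddle point shows 2.10 Å for C1-C9 and 2.01 Å for C6-O3 at the transition state of path 2. In bond order, C1-C9 has made 46% of its change in bond order, and C6-O3 has made 35% of its change in bond order. The height needs a convention of its own: unless something else is named, an energy here is an electronic energy at ωB97M-V/def2-TZVP on geometries from B3LYP-D3(BJ)/def2-SVP in the gas phase and a barrier is counted from the separated molecules. The calculation gives a barrier of 20.7 kcal/mol in electronic energy above the separated molecules at ωB97M-V/def2-TZVP//B3LYP-D3(BJ)/def2-SVP in the gas phase on path 2.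

Path 3 makes the other pair of bonds. Its saddle point has 2.06 Å for C6-C9 and 2.00 Å for C1-O3 at the transition state of path 3. Here C6-C9 has made 47% of its change in bond order, and C1-O3 has made 38% of its change in bond order. Its height comes out as a barrier of 20.1 kcal/mol in electronic energy above the separated molecules at ωB97M-V/def2-TZVP//B3LYP-D3(BJ)/def2-SVP in the gas phase on path 3.

Path 4 makes those bonds too, under the name exo. The structure has 2.05 Å for C6-C9 and 2.04 Å for C1-O3 at the transition state of path 4. Again C6-C9 has made 47% of its change in bond order, and C1-O3 has made 35% of its change in bond order. Next comes a barrier of 21.2 kcal/mol in electronic energy above the separated molecules at ωB97M-V/def2-TZVP//B3LYP-D3(BJ)/def2-SVP in the gas phase on path 4.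

Path 1 remains. Its saddle point has 2.02 Å for C1-C9 and 2.05 Å for C6-O3 at the transition state of path 1. Here C1-C9 has made 48% of its change in bond order, and C6-O3 has made 31% of its change in bond order. Its height comes out as a barrier of 18.2 kcal/mol in electronic energy above the separated molecules at ωB97M-V/def2-TZVP//B3LYP-D3(BJ)/def2-SVP in the gas phase on path 1.

Now all four barriers stand side by side. The lowest barrier in electronic energy above the separated molecules at ωB97M-V/def2-TZVP//B3LYP-D3(BJ)/def2-SVP in the gas phase in the series is 18.2 kcal/mol, on path 1. The series spans a range of 3.0 kcal/mol between the lowest and the highest value of the barrier in electronic energy above the separated molecules at ωB97M-V/def2-TZVP//B3LYP-D3(BJ)/def2-SVP in the gas phase in the series. Path 1 is favoured over path 3, of the paths computed: going from path 3 to path 1 lowers the barrier in electronic energy above the separated molecules at ωB97M-V/def2-TZVP//B3LYP-D3(BJ)/def2-SVP in the gas phase by 1.9 kcal/mol, from 20.1 kcal/mol to 18.2 kcal/mol.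

What of the pairs? For the two paths that form C1-C9, the barrier in electronic energy above the separated molecules at ωB97M-V/def2-TZVP//B3LYP-D3(BJ)/def2-SVP in the gas phase on path 2, 20.7 kcal/mol, is higher than that on path 1, 18.2 kcal/mol. For the two that form C6-C9, the barrier in electronic energy above the separated molecules at ωB97M-V/def2-TZVP//B3LYP-D3(BJ)/def2-SVP in the gas phase on path 3, 20.1 kcal/mol, is lower than that on path 4, 21.2 kcal/mol. For the two exo paths, the barrier in electronic energy above the separated molecules at ωB97M-V/def2-TZVP//B3LYP-D3(BJ)/def2-SVP in the gas phase on path 4, 21.2 kcal/mol, and that on path 2, 20.7 kcal/mol, are about the same.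

Where along the path does each saddle point lie? The transition state of path 2 is central, the transition state of path 3 is central, and the transition state of path 4 is central. The transition state of path 1 is early, and C1-C9 is further along than C6-O3 at the transition state of path 1.

Now the products. In rising order of the reaction energy in electronic energy between the separate, relaxed molecules of the two sides at ωB97M-V/def2-TZVP//B3LYP-D3(BJ)/def2-SVP in the gas phase: path 2, -33.1 kcal/mol; path 1, -31.6 kcal/mol, and path 3, -31.0 kcal/mol, about the same; path 4, -29.3 kcal/mol. Does the reaction energy go along with the barrier here? Among the four paths, in two of the three pairs that differ in both, the lower barrier in electronic energy above the separated molecules at ωB97M-V/def2-TZVP//B3LYP-D3(BJ)/def2-SVP in the gas phase goes with the lower reaction energy between the separate, relaxed molecules of the two sides, in the other one with the higher: the two do not go one way together; in one further pair the barrier differs though the reaction energy does not.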